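`FC(F)(F)[C:3]#[N+:8][O-:7].[CH2:9]=[S:4]`

Two bonds have to be made, C3-S4 and O7-C9, and no pair of bonded atoms is parted in the reaction as drawn, `FC(F)(F)[C:3]#[N+:8][O-:7].[CH2:9]=[S:4]>>FC(F)(F)[C:3]1=[N:8][O:7][CH2:9][S:4]1`. As drawn, from left to right, this step is a 1,3-dipolar cycloaddition of a nitrile oxide to a thiocarbonyl group. On the left stands trifluoroacetonitrile oxide, `[O-:7][N+:8]#[C:3]C(F)(F)F`, a chain of C3, N8 and O7 with a triple bond C3-N8, a formal positive charge on N8 and a formal negative charge on O7. Its partner is thioformaldehyde, `[CH2:9]=[S:4]`, whose C9 is a methylene end double-bonded to S4. The new bond C3-S4 joins the carbon bearing the trifluoromethyl group to sulfur, and the new bond O7-C9 joins the negatively charged oxygen to the methylene carbon. On the right stands a single molecule, `FC(F)(F)[C:3]1=[N:8][O:7][CH2:9][S:4]1`, a five-membered ring of C3, N8, O7, C9 and S4 with no formal charges. S4-C9 drops to a single bond, and C3-N8 is a double bond on this side. The geometries come from B3LYP-D3(BJ)/def2-SVP and stay the same at both levels; a reaction energy is the difference between the separate, relaxed molecules of the two sides; all energies are electronic energies in the gas phase. The reaction energy of this step is -46.1 kcal/mol at B3LYP-D3(BJ)/def2-SVP, -54.5 kcal/mol at ωB97M-V/def2-TZVP, a shift of -8.4 kcal/mol. Within the class, over 71 counted steps, the same change of level shifts the reaction energy by -7.5 kcal/mol in the median, by -9.4 kcal/mol to -6.5 kcal/mol in eight of ten; this step, one of those counted, lies inside that span. On a further step of the class, the class's rule gives that step's reaction energy at ωB97M-V/def2-TZVP as the one at B3LYP-D3(BJ)/def2-SVP less 7.5 kcal/mol, give or take 1.9 kcal/mol, that span's farthest reach from its median; it is the shift's spread that the margin measures: how near either level comes to the true value is another matter. This step by the rule: -46.1 kcal/mol less 7.5 kcal/mol comes to -53.6 kcal/mol; the value computed at ωB97M-V/def2-TZVP is -54.5 kcal/mol, 0.9 kcal/mol away, inside the margin.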